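Suppose all you have on the board is this: `CN(C)C(=O)[CH:2]=[N+:6]=[N-:5].c1cc([C:3]#[CH:8])ccn1>>CN(C)C(=O)[C@H:2]1[N:6]=[N:5][C:3](c2ccncc2)=[CH:8]1`. The forecaster thought of the diazo compound as a dipole that would close its two ends onto the alkyne in a single transition state. The step drawn here, read from left to right, is a 1,3-dipolar cycloaddition of a diazo compound to an alkyne. To keep the names straight, partner A is `CN(C)C(=O)[CH:2]=[N+:6]=[N-:5]`, which bears C2, N5 and N6, and partner B is `[CH:8]#[C:3]c1ccncc1`, which bears C3 and C8.

Now read the drawing with me. C2 carries the dimethylamide group and a hydrogen, C3 carries the pyridine ring, and C8 is the alkyne end with its hydrogen. Two new bonds form, C2-C8 and N5-C3, and a ring of five atoms closes. C2-N6 drops to a single bond. C8-C3 is a triple bond on the left and a double bond on the right.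

What barrier should you write down? The forecaster reasoned that partner B would be a weak dipolarophile. It argued that the amide on partner A should lower that partner's occupied orbital somewhat. The forecaster judged that the orbital match would be only moderate, and it inferred its barrier from that match.

And the two new bonds, how long should they be at the transition state? The forecaster expected C2-C8 to be the more advanced bond because a soft nucleophilic carbon would meet the unsubstituted end of the alkyne. N5-C3 was expected to stay longer because it would form at the substituted alkyne carbon.

What should the transition state look like? The forecaster reasoned that a strongly exothermic step would place the transition state on the reactant side of the path. It concluded that both forming bonds would still be long next to their final values and that the transition state would be early.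

Now for the calculation, and first its terms: the level is ωB97M-V/def2-TZVP//B3LYP-D3(BJ)/def2-SVP in the gas phase, the energies are given in electronic energy and a barrier is counted from the separated molecules, unless something else is named. How high is the climb? Start with the cost of bringing each partner into shape: the electronic distortion energy of partner A at B3LYP-D3(BJ)/def2-SVP in the gas phase, 22.1 kcal/mol, is larger than that of partner B, 8.1 kcal/mol. Between the two distorted partners the calculation finds an electronic interaction energy of -15.9 kcal/mol between the two distorted partners at the transition state at B3LYP-D3(BJ)/def2-SVP in the gas phase. The 22.1 kcal/mol of electronic energy to distort partner A, the 8.1 kcal/mol of electronic energy to distort partner B and the electronic interaction energy of -15.9 kcal/mol between them add up to the barrier of 14.3 kcal/mol in electronic energy above the separated molecules at B3LYP-D3(BJ)/def2-SVP in the gas phase. The step itself carries a barrier of 19.5 kcal/mol at ωB97M-V/def2-TZVP//B3LYP-D3(BJ)/def2-SVP in the gas phase, in electronic energy, above the separated molecules. The blind forecast of 19.5 kcal/mol for the barrier in electronic energy above the separated molecules at ωB97M-V/def2-TZVP//B3LYP-D3(BJ)/def2-SVP in the gas phase was exactly right, which counts as a hit.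

And the energy of the whole step? The calculation gives a reaction energy of -51.3 kcal/mol at ωB97M-V/def2-TZVP//B3LYP-D3(BJ)/def2-SVP in the gas phase, in electronic energy, between the separate, relaxed molecules of the two sides.

Now to the transition state itself. The optimised structure has C2-C8 measuring 2.12 Å at the transition state. The forecast of 2.22 Å for C2-C8 was 0.10 Å too long, which counts as a hit. On the nitrogen side, the saddle point has N5-C3 measuring 2.42 Å. The forecast of 2.50 Å for N5-C3 was 0.08 Å too long, which counts as a hit. At the other end of the path you find C2-C8 measuring 1.49 Å at the product end of the path and N5-C3 measuring 1.43 Å.

How far have the two new bonds come in terms of bonding? Charges are IAO charges and bond orders are Wiberg bond orders in the IAO basis, at B3LYP-D3(BJ)/def2-SVP. The saddle point carries a bond order of 0.36 for C2-C8 at the transition state and a bond order of 0.21 for N5-C3. C2-C8 has made 35% of its change in bond order, and N5-C3 has made 20% of its change in bond order. On average the two forming bonds stand at 27% of their change in bond order. The pair of new bonds shows a synchronicity of 0.72 at the transition state. What has moved between the partners by then? Partner A has given up 0.11 e of charge at the transition state, and partner B has taken up 0.11 e of charge at the transition state. Now the look of the transition state: the blind forecast that the transition state would be early holds: this is an early transition state.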